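`N#Cc1cccc(/[CH:8]=[CH:1]/[CH2:6][B:3](Cl)Cl)c1`

A: Two chlorines sit on boron B3, B3 sits on the methylene carbon C6, and an aryl ring with a cyano group sits on C8: `N#Cc1cccc(/[CH:8]=[CH:1]/[CH2:6][B:3](Cl)Cl)c1>>N#Cc1cccc([C@H:8]([CH:1]=[CH2:6])[B:3](Cl)Cl)c1`.

B: What links C6 and C8?

A: C1 does. C6-C1 is drawn single and C1-C8 is drawn double.

B: And what changes as drawn?

A: B3-C8 forms and B3-C6 breaks, C1-C8 drops to a single bond, and C6-C1 rises to a double bond. As drawn, from left to right, this step is a 1,3-borotropic shift of an allylboron compound.

B: What would one expect from these structures alone?

A: The forecaster pictured one continuous passage with boron bridging C6 and C8. It reasoned that the two chlorines would feed the empty boron orbital and weaken that bridging.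

B: And the part of the ring?

A: The forecaster expected the conjugation of C1-C8 with the ring to be lost, and it argued that the step would therefore run uphill. A step of that kind should have a late transition state. The forecaster reasoned that B3-C6 would loosen before B3-C8 tightened, since boron would have to slide off C6 to become bridged. The forecaster inferred the height of the barrier from the weakened bridging and the lost conjugation.

B: Now the calculation. On what terms do we read it?

A: Unless something else is named, an energy here is an electronic energy at B3LYP-D3(BJ)/def2-SVP in the gas phase, and a barrier is counted from the minimum at the reactant end of the path. Bond orders are Wiberg bond orders in the IAO basis.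

B: Where does the transition state lie?

A: The transition state lies at 59% of the stretch of the path in which the bonds change.

B: What do B3-C8 and B3-C6 look like at that saddle point?

A: 59% into the stretch of the path in which the bonds change, the electronic energy at B3LYP-D3(BJ)/def2-SVP in the gas phase stands at 26.2 kcal/mol above the minimum at the reactant end of the path; B3-C8 is 1.76 Å long (bond order 0.62), B3-C6 is 1.89 Å long (0.52). On its position, the blind forecast that the transition state would be late does not hold: the two forming and breaking bonds have made 57% of their change in bond order at the transition state, on average: by that measure (under 40% early, over 60% late) it is central; where it lies on the way, in per cent of the stretch, is another measure.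

B: What is the sequence of B3-C8 and B3-C6?

A: B3-C8 is half changed at 50% of the stretch of the path in which the bonds change. B3-C6 is half changed at 60% of that stretch. The blind forecast that B3-C6 would change before B3-C8 along the path is one that the numbers lean against: they put B3-C8 ahead, though not by enough on every measure for a firm call.

B: How high is the saddle point?

A: The calculation gives a barrier in electronic energy above the minimum at the reactant end of the path at ωB97M-V/def2-TZVP//B3LYP-D3(BJ)/def2-SVP in the gas phase that comes to 22.7 kcal/mol, and beside it a barrier in electronic energy above the minimum at the reactant end of the path at B3LYP-D3(BJ)/def2-SVP in the gas phase that comes to 26.2 kcal/mol. The blind forecast of 21.0 kcal/mol for the barrier in electronic energy above the minimum at the reactant end of the path at B3LYP-D3(BJ)/def2-SVP in the gas phase came out 5.2 kcal/mol too low.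

B: What shape does the path have?

A: The blind forecast that the path would run in one stage holds: the path runs in one stage.

B: Past the saddle point, what do B3-C8 and B3-C6 look like?

A: 97% into the stretch of the path in which the bonds change, the electronic energy at B3LYP-D3(BJ)/def2-SVP in the gas phase stands at 14.7 kcal/mol above the minimum at the reactant end of the path; B3-C8 is 1.58 Å long (bond order 0.91), B3-C6 is 2.56 Å long (0.12). At 97% of that stretch the path is not yet at its end: the energy there lies 8.1 kcal/mol above the minimum at the product end of the path. The calculation finds a reaction energy in electronic energy between the minima at the two ends of the path at B3LYP-D3(BJ)/def2-SVP in the gas phase that comes to 6.6 kcal/mol.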